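A: In `C[C@H:7]1[CH:5]=[C:3](Oc2ccccc2)[O:6]1` a methyl group sits on C7 and a phenoxy group sits on C3. The ring has four atoms, and C3 carries both ring oxygen O6 and the phenoxy oxygen. The product is `C/[CH:7]=[CH:5]/[C:3](Oc1ccccc1)=[O:6]`.

B: Which bonds have to change?

A: O6-C7 breaks. O6-C3 rises to a double bond, C5-C7 rises to a double bond, and C3-C5 drops to a single bond.

B: So nothing new forms between separate atoms. What do we call the step?

A: The step drawn here, read from left to right, is a four-electron ring opening of a 2H-oxete.

B: How far has O6-C7 stretched at the saddle point, and do the other three bonds keep pace with it?

A: By bond order is meant the Wiberg bond order in the IAO basis, by charge the IAO charge, at B3LYP-D3(BJ)/def2-SVP. The optimised structures have O6-C7 measuring 1.49 Å at the reactant end of the path and O6-C7 measuring 1.95 Å at the transition state. The transition state has O6-C7 with a bond order of 0.49, and O6-C7 stands at 47% of its change in bond order. The other three bonds stand at O6-C3 with a bond order of 1.30, C5-C7 with a bond order of 1.22 and C3-C5 with a bond order of 1.43.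

B: Does the charge shift onto O6 or away from C7 as they part?

A: For the oxygen, the calculation has O6 with a charge of -0.40 e at the reactant end of the path and O6 with a charge of -0.48 e at the transition state. For the carbon, it has C7 with a charge of 0.13 e at the reactant end of the path and C7 with a charge of 0.13 e at the transition state.

B: Where on the path does this structure stand, and is anything else on the way?

A: The saddle point is central, and the path runs in one stage.

B: How high is the climb?

A: The level is ωB97M-V/def2-TZVP//B3LYP-D3(BJ)/def2-SVP in the gas phase and the energies are given in electronic energy, unless something else is named; a barrier is counted from the minimum at the reactant end of the path. With the saddle point and the minima on both sides kept as optimised at B3LYP-D3(BJ)/def2-SVP, the barrier in electronic energy above the minimum at the reactant end of the path in the gas phase comes to 17.3 kcal/mol at B3LYP-D3(BJ)/def2-SVP, 22.5 kcal/mol at M06-2X/6-311+G(d,p), 19.8 kcal/mol at ωB97X-D/6-311+G(d,p), 20.3 kcal/mol at ωB97X-D/def2-TZVP and 20.0 kcal/mol at ωB97M-V/def2-TZVP.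

B: What does a continuum around the molecule do to it?

A: Going from the gas phase to the SMD (solvation model based on density) continuum model of acetonitrile at B3LYP-D3(BJ)/def2-SVP, in electronic energy, lowers the barrier, counted from the reactant at its lowest located minimum, by 1.3 kcal/mol.

B: And where does the step end?

A: The calculation closes the step with a -37.7 kcal/mol reaction energy in electronic energy between the minima at the two ends of the path at ωB97M-V/def2-TZVP//B3LYP-D3(BJ)/def2-SVP in the gas phase.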